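Take the drawing in front of you: `Cc1ccc([C@@H]2c3c(cc(O)[c:3]c3OC[CH:8]=[CH2:1])[C@H]3[C@H](c4ccc(O)cc4)c4c(O)cc(O)cc4[C@@H]23)cc1>>Cc1ccc([C@@H]2c3c(cc(O)[c:3]4c3OC[CH:8][CH2:1]4)[C@H]3[C@H](c4ccc(O)cc4)c4c(O)cc(O)cc4[C@@H]23)cc1`. What sits at the reacting atoms? C3 is a ring carbon that carries the unpaired electron and no hydrogen. One ring neighbour of C3 bears a hydroxyl group, and the other bears the ether oxygen. Read along the chain from that oxygen and you meet a methylene group, then C8, and C8 is joined by a double bond to C1, the terminal methylene carbon.

The step is an attack of an aryl radical on an allyl group that closes a six-membered ring.

Which bonds have to change? One bond forms, C1-C3, and none breaks as drawn. C1-C8 becomes single. In the product the unpaired electron stands on C8, and the new ring holds the oxygen, the methylene group, C8, C1, C3 and the ring carbon between C3 and the oxygen.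

Now you have two open questions. How close do C1 and C3 come at the transition state? And what has happened to the double bond there? The computation returns C1-C3 measuring 2.32 Å in the transition state and C1-C8 at 1.35 Å at the saddle point. Now set the two other structures beside it. On the alkene side you read C1-C8 at 1.32 Å at the reactant end. The new ring shows a C1-C3 separation of 1.51 Å in the path's last minimum and C1-C8 at 1.48 Å at the product end of the path.

How high is the barrier, and where does the step finish? The neural network potential OrbMol v2 gave both energies and geometries. As for the energies, the zero is the minimum at the start of the path, with gas-phase electronic energy. The climb comes out as a barrier of 5.9 kcal/mol. The step closes with a reaction energy that comes to -39.6 kcal/mol between the minima at either end. The path was traced from one starting conformer. The potential was trained to match ωB97M-V/def2-TZVPD.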